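`C[Se:1]c1ccc(C(F)(F)F)cc1.C[C:5](=[O:9])[O:2][OH:3]`

The question is what number the barrier of the step below takes, from which starting point and at which level. On the left, Se1 carries a methyl group and an aryl ring with a trifluoromethyl group para to selenium. In the other molecule, O3 carries H3 and is bonded to O2, and O2 is bonded to the carbonyl carbon C5, which also holds O9 and a methyl group. The step is `C[Se:1]c1ccc(C(F)(F)F)cc1.C[C:5](=[O:9])[O:2][OH:3]>>C[Se@:1](c1ccc(C(F)(F)F)cc1)=[O:3].C[C:5]([OH:9])=[O:2]`.

The step drawn here, read from left to right, is an oxidation of a selenide to the selenoxide by a peracid.

Two bonds form and two break: Se1-O3 and H3-O9 form, O3-H3 and O3-O2 break. In the acid that results, C5-O9 drops to a single bond and O2-C5 gains double-bond character.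

The forecaster pictured the selenium lone pair attacking O3 in a single cyclic arrangement, with H3 migrating to O9 in the same motion. The trifluoromethyl group should draw electron density away from that lone pair, and the forecaster judged that this would raise the barrier moderately. A polarizable selenium atom and an electrophilic terminal oxygen should still give a low barrier in the gas phase. The forecaster reasoned that losing the weak O3-O2 bond and gaining a strong selenium-oxygen bond would make the step strongly downhill. It thought that forming an ordinary carboxylic acid would add to this, and that the aryl ring would temper the release somewhat.

The convention comes next: energies are given in electronic energy at ωB97M-V/def2-TZVP//B3LYP-D3(BJ)/def2-SVP in the gas phase, unless something else is named, and a barrier is counted from the separated molecules. The calculation arrives at a barrier in electronic energy above the separated molecules at ωB97M-V/def2-TZVP//B3LYP-D3(BJ)/def2-SVP in the gas phase that comes to 15.0 kcal/mol. Concerning the barrier, the blind forecast of 12.0 kcal/mol for the barrier in electronic energy above the separated molecules at ωB97M-V/def2-TZVP//B3LYP-D3(BJ)/def2-SVP in the gas phase lies 3.0 kcal/mol under the calculated value.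

The minimum in which the two partners lie as a complex is a second starting point, and from it the saddle point stands at a barrier in electronic energy above the complex of the two partners at ωB97M-V/def2-TZVP//B3LYP-D3(BJ)/def2-SVP in the gas phase that comes to 22.7 kcal/mol. Counted from the complex of the two partners the barrier in electronic energy at B3LYP-D3(BJ)/def2-SVP in the gas phase is 11.7 kcal/mol higher than counted from the separated molecules. The depth of the complex is no sharp number here: in a double-zeta basis close partners borrow each other's basis functions, and that lowers both the complex and the transition state by a few kcal/mol against the separated molecules.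

The level of theory is the remaining variable. Keeping the structures of the saddle point and of the minima on both sides as B3LYP-D3(BJ)/def2-SVP gave them, the barrier in electronic energy above the separated molecules in the gas phase is 3.5 kcal/mol at B3LYP-D3(BJ)/def2-SVP, 4.4 kcal/mol at B3LYP-D3(BJ)/def2-TZVP, 7.5 kcal/mol at PBE0-D3(BJ)/def2-SVP, 8.8 kcal/mol at PBE0-D3(BJ)/def2-TZVP and 15.0 kcal/mol at ωB97M-V/def2-TZVP. Measured against the level of the geometry, going from B3LYP-D3(BJ)/def2-SVP to B3LYP-D3(BJ)/def2-TZVP//B3LYP-D3(BJ)/def2-SVP, in electronic energy in the gas phase, moves the barrier, counted from the separated molecules, by 0.9 kcal/mol, which counts as about the same. With a change of functional, going from B3LYP-D3(BJ)/def2-SVP to PBE0-D3(BJ)/def2-SVP//B3LYP-D3(BJ)/def2-SVP, in electronic energy in the gas phase, raises the barrier, counted from the separated molecules, by 4.0 kcal/mol. With functional and basis both changed, going from B3LYP-D3(BJ)/def2-SVP to PBE0-D3(BJ)/def2-TZVP//B3LYP-D3(BJ)/def2-SVP, in electronic energy in the gas phase, raises the barrier, counted from the separated molecules, by 5.3 kcal/mol.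

Where does the step lead? The path ends with a reaction energy in electronic energy between the minima at the two ends of the path at ωB97M-V/def2-TZVP//B3LYP-D3(BJ)/def2-SVP in the gas phase that comes to -34.5 kcal/mol. The geometry's own level yields a reaction energy in electronic energy between the minima at the two ends of the path at B3LYP-D3(BJ)/def2-SVP in the gas phase that comes to -29.9 kcal/mol. The separated molecules show a reaction energy in electronic energy between the separate, relaxed molecules of the two sides at ωB97M-V/def2-TZVP//B3LYP-D3(BJ)/def2-SVP in the gas phase that comes to -29.1 kcal/mol. The blind forecast of -55.0 kcal/mol for the reaction energy in electronic energy between the separate, relaxed molecules of the two sides at ωB97M-V/def2-TZVP//B3LYP-D3(BJ)/def2-SVP in the gas phase lies 25.9 kcal/mol under the calculated value.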